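The question is which bonds have to be made and broken, between which labelled atoms, in `FC(F)(F)[C:8]#[N+:2][O-:4].C/[CH:9]=[N:1]/c1ccc(Cl)cc1>>C[C@@H:9]1[O:4][N:2]=[C:8](C(F)(F)F)[N:1]1c1ccc(Cl)cc1`, and how the barrier of this step stands within its class.

The step drawn here, read from left to right, is a 1,3-dipolar cycloaddition of a nitrile oxide to an imine.

Two bonds have to be made: C8-N1 and O4-C9. C8-N1 joins the carbon of the nitrile oxide to the nitrogen of the imine, and O4-C9 joins the oxygen of the nitrile oxide to the carbon of the imine. On the side of the imine, N1-C9 drops to a single bond. On the side of the nitrile oxide, C8-N2 is triple in the reactant and double in the product.

The nitrile oxide is the chain C8, N2, O4, drawn with a positive formal charge on N2 and a negative formal charge on O4; the product is drawn with no formal charges. C8 bears a trifluoromethyl group. In the imine, C9 bears a methyl group and a hydrogen, and N1 bears a phenyl ring with a chlorine atom para to N1. The methyl group and the ring stand on opposite sides of N1-C9 as drawn. In the product, N1 has three single bonds, to C8, to C9 and to the ring. C9 carries four different partners, O4, N1, the methyl group and the hydrogen, and is a stereocentre, drawn as one enantiomer. At the saddle point the reacting atoms form a ring of five atoms.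

Barriers are told in electronic energy, at B3LYP-D3(BJ)/def2-SVP; barriers are heights above the separated molecules; the structures are the gas-phase ones throughout, and a solvent model is laid on them in single-point calculations.

From the gas phase to a conductor-like polarizable continuum model of acetonitrile this step's barrier goes from 2.4 kcal/mol to 3.4 kcal/mol; that makes a shift of +1.0 kcal/mol.

Looking at all 73 counted steps of this class, eight of ten shifts lie from +0.6 kcal/mol to +3.2 kcal/mol, around a median of +2.2 kcal/mol; this step belongs to those counted and lies within that span.

For a further step that belongs to this class, the barrier in the conductor-like model of acetonitrile is estimated as the one in the gas phase plus 2.2 kcal/mol, plus or minus 1.6 kcal/mol (so far does the span reach from its median); what the margin covers is the shift's spread among the counted steps, not a model's error; the margin of this class is larger than half of its median shift (1.6 kcal/mol against 2.2 kcal/mol): in eight of ten counted steps the barrier shifts the same way, by +0.6 kcal/mol at one end and +3.2 kcal/mol at the other.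

This step's barrier by the rule is 2.4 kcal/mol plus 2.2 kcal/mol, which is 4.6 kcal/mol, while the conductor-like model of acetonitrile gives 3.4 kcal/mol; the two lie 1.2 kcal/mol apart, inside the margin; had nothing been added, only 1.0 kcal/mol would lie between the two: this step is served better without the rule.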